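`Clc1ccc([N:4]=[N+:1]=[N-:9])cc1.C/[CH:6]=[CH:5]\[N+](=O)[O-]`

The ring to keep in view has five atoms at the saddle point: N4, N1 and N9 of the azide, then C6 and C5 of the alkene, all labelled in the reaction as drawn, `Clc1ccc([N:4]=[N+:1]=[N-:9])cc1.C/[CH:6]=[CH:5]\[N+](=O)[O-]>>C[C@@H:6]1[N:9]=[N:1][N:4](c2ccc(Cl)cc2)[C@@H:5]1[N+](=O)[O-]`. As drawn, from left to right, this step is a 1,3-dipolar cycloaddition of an azide to an alkene.

Reading the left side: N4 carries the chlorophenyl ring, N9 is the free end of the azide chain, and N1 stands between them. C5 carries the nitro group and C6 the methyl group. Reading across to the right side, two bonds form, N4-C5 and N9-C6. C5-C6 drops to a single bond, and so does N4-N1. The chlorophenyl ring stays on N4, the nitro group on C5 and the methyl group on C6.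

Note to self on where the numbers stand: the saddle point and the minima on both sides were optimised at B3LYP-D3(BJ)/def2-SVP, in gas phase. M06-2X/6-31G(d) and PBE0-D3(BJ)/def2-SVP are single points on those geometries. Unless the sentence names something else, read every energy as electronic energy at B3LYP-D3(BJ)/def2-SVP in the gas phase and every barrier as measured from the separated molecules. Two questions stay open. How far does the barrier to closing N4-C5 and N9-C6 differ from one of these levels to the next? And what energy separates the two sides of the reaction at each of them?

Shifts come before barriers in these notes. Set against B3LYP-D3(BJ)/def2-SVP, M06-2X/6-31G(d)//B3LYP-D3(BJ)/def2-SVP raises the barrier, counted from the separated molecules, by 3.2 kcal/mol; both barriers are in electronic energy in the gas phase. Now the remaining single point. Set against B3LYP-D3(BJ)/def2-SVP, PBE0-D3(BJ)/def2-SVP//B3LYP-D3(BJ)/def2-SVP moves the barrier, counted from the separated molecules, by 0.2 kcal/mol: the two values count as about the same; both barriers are in electronic energy in the gas phase.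

Then the heights themselves, in the same order, starting from the level of the optimisation. Reaching the saddle point costs a barrier of 12.0 kcal/mol at B3LYP-D3(BJ)/def2-SVP in the gas phase, in electronic energy, above the separated molecules. Next comes a barrier of 15.2 kcal/mol at M06-2X/6-31G(d)//B3LYP-D3(BJ)/def2-SVP in the gas phase, in electronic energy, above the separated molecules. The third entry is a barrier of 11.8 kcal/mol at PBE0-D3(BJ)/def2-SVP//B3LYP-D3(BJ)/def2-SVP in the gas phase, in electronic energy, above the separated molecules.

The far end of the path is the product, `C[C@@H]1N=NN(c2ccc(Cl)cc2)[C@@H]1[N+](=O)[O-]`, drawn with its ring of five atoms closed. From the azide and the alkene to that ring, the calculation arrives at a reaction energy of -29.6 kcal/mol at B3LYP-D3(BJ)/def2-SVP in the gas phase, in electronic energy, between the separate, relaxed molecules of the two sides. Second in line stands a reaction energy of -36.7 kcal/mol at M06-2X/6-31G(d)//B3LYP-D3(BJ)/def2-SVP in the gas phase, in electronic energy, between the separate, relaxed molecules of the two sides. The same order closes with a reaction energy of -37.1 kcal/mol at PBE0-D3(BJ)/def2-SVP//B3LYP-D3(BJ)/def2-SVP in the gas phase, in electronic energy, between the separate, relaxed molecules of the two sides.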